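The bonds to be made and broken stand in the reaction `CO[C:7](=[CH2:4])[O:5][CH2:2]/[CH:9]=[CH:3]/c1ccc([N+](=O)[O-])cc1>>CO[C:7]([CH2:4][C@H:3](c1ccc([N+](=O)[O-])cc1)[CH:9]=[CH2:2])=[O:5]`: C4-C3 forms and O5-C2 breaks. As drawn, from left to right, this step is a Claisen-type [3,3]-sigmatropic rearrangement of an allyl vinyl or allyl aryl ether, sulfide or amine. In the reactant, C7 carries a methoxy group, the oxygen O5 and a double bond to the methylene end C4. O5 is joined to C2, C2 is joined to C9, and C9 is doubly bonded to C3, which bears a benzene ring with a nitro group. Along this chain, C7-O5 rises to a double bond, C4-C7 drops to a single bond, C2-C9 rises to a double bond and C9-C3 drops to a single bond. The product is thus a methyl ester in which C4 links the carbonyl carbon C7 to C3, and C3 carries the ring, a hydrogen and the vinyl group C9-C2.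

The saddle point and the minima on both sides were optimised at B3LYP-D3(BJ)/def2-SVP in the gas phase. At that saddle point the reacting atoms C4, C7, O5, C2, C9 and C3 form a ring of six atoms, in a boat. How high does the saddle point stand above the reactant, and how much energy separates the two ends of the step? What do other levels give on these optimised structures, and how far does each barrier lie from the value at the level of the optimisation?

Unless something else is named, barriers are counted from the reactant at its lowest located minimum and given in electronic energy, in the gas phase, at B3LYP-D3(BJ)/def2-SVP. For the climb to the saddle point, the calculation gives a barrier of 20.2 kcal/mol at B3LYP-D3(BJ)/def2-SVP in the gas phase, in electronic energy, above the reactant at its lowest located minimum. The step as a whole comes to a reaction energy of -30.9 kcal/mol at B3LYP-D3(BJ)/def2-SVP in the gas phase, in electronic energy, between the reactant and the product, each at its lowest located minimum.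

Every further level is a single point on the structures from that optimisation. The first of these keeps the density functional of the optimisation and changes the basis set. Its single point yields a barrier of 18.8 kcal/mol at B3LYP-D3(BJ)/def2-TZVP//B3LYP-D3(BJ)/def2-SVP in the gas phase, in electronic energy, above the reactant at its lowest located minimum. For the two ends of the step it yields a reaction energy of -31.2 kcal/mol at B3LYP-D3(BJ)/def2-TZVP//B3LYP-D3(BJ)/def2-SVP in the gas phase, in electronic energy, between the reactant and the product, each at its lowest located minimum. From B3LYP-D3(BJ)/def2-SVP to B3LYP-D3(BJ)/def2-TZVP//B3LYP-D3(BJ)/def2-SVP the barrier, counted from the reactant at its lowest located minimum, falls by 1.4 kcal/mol; both barriers are in electronic energy in the gas phase.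

The next single point, on the same structures, returns a barrier of 23.3 kcal/mol at B3LYP/6-31G(d)//B3LYP-D3(BJ)/def2-SVP in the gas phase, in electronic energy, above the reactant at its lowest located minimum. The step as a whole stands at a reaction energy of -28.6 kcal/mol at B3LYP/6-31G(d)//B3LYP-D3(BJ)/def2-SVP in the gas phase, in electronic energy, between the reactant and the product, each at its lowest located minimum. From B3LYP-D3(BJ)/def2-SVP to B3LYP/6-31G(d)//B3LYP-D3(BJ)/def2-SVP the barrier, counted from the reactant at its lowest located minimum, rises by 3.1 kcal/mol; both barriers are in electronic energy in the gas phase.

Keeping that basis set, the following single point turns to another functional. Its result for the saddle point is a barrier of 26.9 kcal/mol at M06-2X/6-31G(d)//B3LYP-D3(BJ)/def2-SVP in the gas phase, in electronic energy, above the reactant at its lowest located minimum. Its result for the two ends is a reaction energy of -31.5 kcal/mol at M06-2X/6-31G(d)//B3LYP-D3(BJ)/def2-SVP in the gas phase, in electronic energy, between the reactant and the product, each at its lowest located minimum. From B3LYP-D3(BJ)/def2-SVP to M06-2X/6-31G(d)//B3LYP-D3(BJ)/def2-SVP the barrier, counted from the reactant at its lowest located minimum, rises by 6.7 kcal/mol; both barriers are in electronic energy in the gas phase.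

The remaining single point pairs yet another functional with the basis set of the first single point. Here the saddle point comes out with a barrier of 25.8 kcal/mol at ωB97M-V/def2-TZVP//B3LYP-D3(BJ)/def2-SVP in the gas phase, in electronic energy, above the reactant at its lowest located minimum. The two ends of the step are separated by a reaction energy of -34.0 kcal/mol at ωB97M-V/def2-TZVP//B3LYP-D3(BJ)/def2-SVP in the gas phase, in electronic energy, between the reactant and the product, each at its lowest located minimum. From B3LYP-D3(BJ)/def2-SVP to ωB97M-V/def2-TZVP//B3LYP-D3(BJ)/def2-SVP the barrier, counted from the reactant at its lowest located minimum, rises by 5.6 kcal/mol; both barriers are in electronic energy in the gas phase.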